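A: In `CO[C:4]1=[C:6](C(C)(C)C)[CH2:2][O:7][C:9](=O)[CH2:1]1>>CO[C:4]([C:6](C(C)(C)C)=[CH2:2])=[CH2:1].O=[C:9]=[O:7]` the ring on the left carries a methoxy group on C4 and a tert-butyl group on C6, the two ends of its double bond. C1, a methylene carbon, is bonded to C4 and to the carbonyl carbon C9. C2, also a methylene carbon, is bonded to C6 and to the ring oxygen O7, and O7 is bonded to C9 as well. The ring counts six atoms.

B: Which bonds must change to reach the right-hand side?

A: As drawn, C1-C9 breaks and C2-O7 breaks. C1-C4 rises to a double bond, C6-C2 rises to a double bond, O7-C9 rises to a double bond and C4-C6 drops to a single bond. The diene on the right keeps the methoxy group on C4 and the tert-butyl group on C6, and C9 leaves with its carbonyl oxygen and O7 as carbon dioxide.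

B: The step drawn here, read from left to right, is a retro-hetero-Diels-Alder loss of carbon dioxide from a 3,6-dihydro-2-pyranone to a diene.

A: Its saddle point and the minima on both sides were optimised at B3LYP-D3(BJ)/def2-SVP, and every other level here is a single point on those geometries.

B: How high is the barrier, then? And what does leaving the geometry's own level do to it?

A: For the energies, what follows is electronic energy at B3LYP-D3(BJ)/def2-SVP in the gas phase wherever nothing else is named, with each barrier counted from the reactant at its lowest located minimum.

B: What about the dispersion term?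

A: At B3LYP-D3(BJ)/def2-SVP, in electronic energy, the D3(BJ) dispersion term lowers the barrier, counted from the reactant at its lowest located minimum, by 1.4 kcal/mol.

B: And with the basis set changed?

A: Set against B3LYP-D3(BJ)/def2-SVP, B3LYP-D3(BJ)/def2-TZVP//B3LYP-D3(BJ)/def2-SVP lowers the barrier, counted from the reactant at its lowest located minimum, by 3.0 kcal/mol, both in electronic energy in the gas phase.

B: Now the remaining levels, one at a time.

A: Set against B3LYP-D3(BJ)/def2-SVP, M06-2X/def2-TZVP//B3LYP-D3(BJ)/def2-SVP raises the barrier, counted from the reactant at its lowest located minimum, by 6.2 kcal/mol, both in electronic energy in the gas phase. Next, set against B3LYP-D3(BJ)/def2-SVP, ωB97M-V/def2-TZVP//B3LYP-D3(BJ)/def2-SVP raises the barrier, counted from the reactant at its lowest located minimum, by 4.3 kcal/mol, both in electronic energy in the gas phase. Then, set against B3LYP-D3(BJ)/def2-SVP, ωB97X-D/def2-SVP//B3LYP-D3(BJ)/def2-SVP raises the barrier, counted from the reactant at its lowest located minimum, by 6.7 kcal/mol, both in electronic energy in the gas phase.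

B: What are the barriers themselves?

A: On the geometries optimised at B3LYP-D3(BJ)/def2-SVP, the saddle point's and those of the minima on both sides, the barrier in electronic energy above the reactant at its lowest located minimum in the gas phase comes to 28.2 kcal/mol at B3LYP-D3(BJ)/def2-SVP, 29.5 kcal/mol at B3LYP/def2-SVP, 25.1 kcal/mol at B3LYP-D3(BJ)/def2-TZVP, 34.4 kcal/mol at M06-2X/def2-TZVP, 32.4 kcal/mol at ωB97M-V/def2-TZVP and 34.9 kcal/mol at ωB97X-D/def2-SVP.

B: And the two sides of the reaction, level by level?

A: The calculation has a reaction energy in electronic energy between the separate, relaxed molecules of the two sides at B3LYP-D3(BJ)/def2-SVP in the gas phase that comes to 0.0 kcal/mol. Beside it stands a reaction energy in electronic energy between the separate, relaxed molecules of the two sides at B3LYP/def2-SVP//B3LYP-D3(BJ)/def2-SVP in the gas phase that comes to -4.2 kcal/mol. Next comes a reaction energy in electronic energy between the separate, relaxed molecules of the two sides at B3LYP-D3(BJ)/def2-TZVP//B3LYP-D3(BJ)/def2-SVP in the gas phase that comes to -6.6 kcal/mol. Then comes a reaction energy in electronic energy between the separate, relaxed molecules of the two sides at M06-2X/def2-TZVP//B3LYP-D3(BJ)/def2-SVP in the gas phase that comes to -2.3 kcal/mol. After that stands a reaction energy in electronic energy between the separate, relaxed molecules of the two sides at ωB97M-V/def2-TZVP//B3LYP-D3(BJ)/def2-SVP in the gas phase that comes to -2.1 kcal/mol. The list closes with a reaction energy in electronic energy between the separate, relaxed molecules of the two sides at ωB97X-D/def2-SVP//B3LYP-D3(BJ)/def2-SVP in the gas phase that comes to 3.0 kcal/mol.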